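`CS(=O)(=O)/[CH:2]=[CH:3]/C.FC(F)(F)[C:8](=[O:10])[O:9][OH:5]>>CS(=O)(=O)[C@H:2]1[C@H:3](C)[O:5]1.FC(F)(F)[C:8]([OH:10])=[O:9]`

`C/[CH:3]=[CH:2]/CO.FC(F)(F)[C:8](=[O:10])[O:9][OH:5]>>C[C@@H:3]1[C@@H:2](CO)[O:5]1.FC(F)(F)[C:8]([OH:10])=[O:9]`

The pair shown is made of two reactions of a single class: from left to right as drawn, an epoxidation of an alkene by a peracid (the Prilezhaev reaction) each time.

The two reactions as drawn differ in one group, the one on C2: the methylsulfonyl member bears a methylsulfonyl group there, the hydroxymethyl member a hydroxymethyl group. The left-hand side of each holds an alkene, whose double bond joins C2 and C3, and the peracid, in which C8 carries O10 and a chain running from O9 through O5 to H5. The right-hand side of each holds an epoxide, whose ring consists of C2, C3 and O5, and trifluoroacetic acid. Three bonds stand on the right-hand side that are absent from the left-hand side: C3-O5, C2-O5 and H5-O10. Two bonds of the left-hand side are gone: O5-H5 and O5-O9. C3-C2 drops to a single bond, C8-O10 drops to a single bond, and O9-C8 rises to a double bond. The changed group sits directly on an atom whose bonds change, on both sides: on the left-hand side on a carbon of the double bond, on the right-hand side on a ring carbon of the epoxide. The methylsulfonyl group is attached to C2 through its sulfur atom, the hydroxymethyl group through its carbon atom, and the oxygen of the hydroxymethyl group lies one bond beyond that carbon.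

The four reaction energies are electronic energies, computed at B3LYP-D3(BJ)/def2-SVP; for both members the reaction energy is taken between the separate, relaxed molecules of the two sides, right-hand side less left-hand side; lower means further towards the negative; at 1.0 kcal/mol or less apart, two reaction energies are too close to call; reactants and products keep their gas-phase structures, and the solvent model is applied to these in a single-point calculation.

In the gas phase, -51.6 kcal/mol is computed as the reaction energy of the methylsulfonyl member, -56.1 kcal/mol as that of the hydroxymethyl member, so that the hydroxymethyl member lies 4.5 kcal/mol lower.

In a conductor-like polarizable continuum model of acetonitrile the methylsulfonyl member shows a reaction energy of -53.6 kcal/mol, the hydroxymethyl member one of -58.7 kcal/mol: the hydroxymethyl member is lower in reaction energy by 5.1 kcal/mol.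

The difference, the hydroxymethyl member's reaction energy less the methylsulfonyl member's, is itself a reaction energy: that of a formal exchange, the hydroxymethyl member's reaction run forwards and the methylsulfonyl member's run backwards.

From the gas phase to the conductor-like model of acetonitrile, -2.0 kcal/mol is the shift of the methylsulfonyl member's reaction energy and -2.6 kcal/mol that of the hydroxymethyl member's; the difference between the two changes by 0.6 kcal/mol, from -4.5 kcal/mol to -5.1 kcal/mol.

In this class, where 570 pairs of 412 reactions are counted, the median shift of a reaction energy is 2.7 kcal/mol in size, the median change of a difference 0.3 kcal/mol; eight in ten differences change by 0.8 kcal/mol or less; 314 pairs can be ranked in the gas phase, and in the conductor-like model of acetonitrile the ranking is unchanged in 288, reversed in none and lost, as too close, in 26; this pair was itself counted.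

On a further pair from this class, take the difference in the conductor-like model of acetonitrile to be its value in the gas phase: within 0.8 kcal/mol of that value eight times out of ten; the lower member stays the lower in 288 of 314 pairs that can be ranked; single reaction energies are shifted at least twice as much, 2.7 kcal/mol against 0.3 kcal/mol in the median; the accuracy of the continuum model is not what these counts test.

This pair's own difference changes by 0.6 kcal/mol between the two settings, within the rule's 0.8 kcal/mol; the hydroxymethyl member stays the lower member, in the gas phase and in the conductor-like model of acetonitrile.

How often such an estimate holds was counted on some computed cases of the class; for further cases it may hold less often.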